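`C=C/[CH:5]=[N+:8](/C)[O-:4].C[C:7](C)=[CH:9][N+](=O)[O-]`

I start with the bonds. C5-C9 forms. O4-C7 forms. C5-N8 drops to a single bond, and C9-C7 drops to a single bond. No atom leaves either molecule. I write the step out as drawn: `C=C/[CH:5]=[N+:8](/C)[O-:4].C[C:7](C)=[CH:9][N+](=O)[O-]>>C=C[C@@H:5]1[N:8](C)[O:4][C:7](C)(C)[C@@H:9]1[N+](=O)[O-]`. As drawn, from left to right, this step is a 1,3-dipolar cycloaddition of a nitrone to an alkene.

Now I check the structures. C5 carries the vinyl group. N8 carries a methyl group and the positive formal charge. O4 carries the negative formal charge. On the other partner, C7 carries two methyl groups and C9 carries the nitro group. I walk around the new ring: C5, N8, O4, C7, C9, and back to C5. The product is a ring of five atoms. The transition state in this calculation is the exo one.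

So the questions are clear. How high is the barrier? What number does it take at other levels of theory on the same structures? What happens to it in a continuum solvent? And where does the step end?

I need a convention before I quote any energy: unless something else is named, barriers are counted from the separated molecules and given in electronic energy, in the gas phase, at ωB97M-V/def2-TZVP//B3LYP-D3(BJ)/def2-SVP. The calculation puts the step at a 9.6 kcal/mol barrier above the separated molecules, in electronic energy at ωB97M-V/def2-TZVP//B3LYP-D3(BJ)/def2-SVP in the gas phase.

Next I hold the structures still and change only the energy method. Keeping the structures of the saddle point and of the minima on both sides as B3LYP-D3(BJ)/def2-SVP gave them, the barrier in electronic energy above the separated molecules in the gas phase is 6.2 kcal/mol at B3LYP-D3(BJ)/def2-SVP, 7.3 kcal/mol at M06-2X/6-311+G(d,p), 4.7 kcal/mol at M06-2X/6-31G(d) and 9.6 kcal/mol at ωB97M-V/def2-TZVP.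

I take two shifts one at a time, each measured from the level that made the structures. In electronic energy in the gas phase, the change from B3LYP-D3(BJ)/def2-SVP to M06-2X/6-311+G(d,p)//B3LYP-D3(BJ)/def2-SVP raises the barrier, counted from the separated molecules, by 1.1 kcal/mol. Now I make the same comparison for the other basis set. In electronic energy in the gas phase, the change from B3LYP-D3(BJ)/def2-SVP to M06-2X/6-31G(d)//B3LYP-D3(BJ)/def2-SVP lowers the barrier, counted from the separated molecules, by 1.5 kcal/mol.

Solvent comes last, in four cases. I begin with one continuum treatment of the first solvent. Going from the gas phase to a conductor-like polarizable continuum model of acetonitrile at B3LYP-D3(BJ)/def2-SVP, in electronic energy, raises the barrier, counted from the separated molecules, by 2.7 kcal/mol. I keep the solvent and switch the model. Going from the gas phase to the SMD (solvation model based on density) continuum model of acetonitrile at B3LYP-D3(BJ)/def2-SVP, in electronic energy, raises the barrier, counted from the separated molecules, by 2.5 kcal/mol. I change the solvent and return to the first model. Going from the gas phase to a conductor-like polarizable continuum model of toluene at B3LYP-D3(BJ)/def2-SVP, in electronic energy, raises the barrier, counted from the separated molecules, by 1.4 kcal/mol. I keep that solvent and switch the model again. Going from the gas phase to the SMD (solvation model based on density) continuum model of toluene at B3LYP-D3(BJ)/def2-SVP, in electronic energy, raises the barrier, counted from the separated molecules, by 2.4 kcal/mol.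

That leaves the end of the path, the ring itself. The step has a reaction energy of -6.2 kcal/mol between the minima at the two ends of the path, in electronic energy at B3LYP-D3(BJ)/def2-SVP in the gas phase. The step shows a reaction energy of -15.7 kcal/mol between the minima at the two ends of the path, in electronic energy at ωB97M-V/def2-TZVP//B3LYP-D3(BJ)/def2-SVP in the gas phase.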